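What happens in `C[C:3](C)=[S+:2][O-:8].CC(=O)[C:1]#[CH:6]>>CC(=O)[C:1]1=[CH:6][O:8][S:2][C:3]1(C)C`, and how high is the barrier of this step?

Two bonds have to be made: C3-C1 and O8-C6. No bond has to be broken outright, but two change as drawn: C3-S2 drops to a single bond, and C1-C6 drops to a double bond. S2-O8 is drawn single on both sides of the arrow.

Now take the reactants one at a time. The sulfur compound has a chain of three atoms, C3, S2 and O8. C3 carries two methyl groups and no hydrogen, and it is doubly bonded to S2. S2 bears a formal positive charge and O8 a formal negative one, so the chain holds both charges and has C3 and O8 as its two ends.

The other reactant is a terminal alkyne. C6 carries the hydrogen of the triple bond, and C1 carries the acetyl group. The two ends of the chain meet the two ends of the triple bond: C3 goes onto C1, the carbon with the acetyl group, and O8 goes onto C6, the carbon with the hydrogen.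

Walk round the product and you pass C1, C6, O8, S2 and C3, a ring of five atoms closed by the two new bonds. The acetyl group stays on C1, outside the ring, and its carbonyl group is drawn alike on both sides. The two methyl groups stay on C3, which now has four single bonds: two to the methyl carbons, one to S2 and one to C1. C6 still bears its hydrogen, and the ring keeps one carbon-carbon double bond, between C1 and C6. The product is drawn with no formal charges.

Both new bonds belong to the same step, and at the transition state the reacting atoms form a ring of five atoms. Now for the energy of that pass.

Each number in a solvent rests on single points at the gas-phase geometries, in electronic energy at B3LYP-D3(BJ)/def2-SVP, and is set against the gas phase; the barrier is counted from the complex of the two partners; up to 0.5 kcal/mol counts as about the same. The calculation gives this step a barrier of 15.3 kcal/mol in the gas phase. In acetonitrile the conductor-like model raises the barrier by 0.1 kcal/mol and SMD lowers it by 0.2 kcal/mol: both count as about the same as in the gas phase. In toluene the conductor-like model raises the barrier by 0.1 kcal/mol and SMD lowers it by 0.1 kcal/mol: both count as about the same as in the gas phase. In the conductor-like model the barrier comes out about the same in acetonitrile and in toluene: 0.0 kcal/mol apart. By charge is meant the IAO charge. The labelled atoms are C1 and C6 of the alkyne and C3, S2 and O8 of the sulfur compound; at them C3-C1 and O8-C6 form, C3-S2 drops to a single bond, and C1-C6 drops to a double bond. Signs aside, the labelled atoms bear 0.49 e less charge at the transition state than at the reactant end of the path. Of every 100 steps computed alike whose labelled atoms bear over 0.10 e less charge, signs aside, at the transition state, acetonitrile in the conductor-like model lowers the barrier in 31, leaves it about the same in 37 and raises it in 32: this step is one of the 37 with about the same barrier; in SMD acetonitrile leaves this step's barrier about the same. Oxidised sulfur needs a larger basis than def2-SVP. For steps of this kind the more reliable ωB97M-V/def2-TZVP puts the gas-phase barrier about 7 kcal/mol higher than B3LYP-D3(BJ)/def2-SVP does, which would make it about 22 kcal/mol for this step.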